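From `c1ccc([N-:9][N+:8]#[CH:6])cc1.c1coc(C[C:5]#[CH:7])n1>>c1ccc(-[n:9]2[n:8][cH:6][c:5](Cc3ncco3)[cH:7]2)cc1` you can read what has to be made and what has to be broken: the two new bonds are C6-C5 and N9-C7, and the triple bonds C6-N8 and C5-C7 have to go. The step drawn here, read from left to right, is a 1,3-dipolar cycloaddition of a nitrile imine to an alkyne.

What do you have on the left? Take the nitrile imine: it is a chain of three atoms, C6, N8 and N9. C6 carries one hydrogen and is joined by a triple bond to N8, which bears a positive formal charge. N9 bears a negative formal charge and carries a phenyl ring. Now the alkyne, with its triple bond between C5 and C7. What sits at its two ends? C7 carries one hydrogen. C5 carries a methylene group, and that group leads on to a five-membered ring holding one oxygen and one nitrogen, attached at the ring carbon between those two atoms.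

And on the right? You have one molecule with a new five-membered ring made of N9, N8, C6, C5 and C7, with its two nitrogens side by side and with no formal charges. Do any of the old pairs come apart? C6 and N8 are still neighbours, and so are C5 and C7, each pair now joined by a ring bond. Which end of the alkyne goes where? C6 is bonded to C5, the carbon with the methylene group, and N9 is bonded to C7, the carbon with the hydrogen.

Both levels are run on one set of geometries, from B3LYP-D3(BJ)/def2-SVP; by reaction energy is meant the difference between the separate, relaxed molecules of the two sides; electronic energies in the gas phase are used throughout. From B3LYP-D3(BJ)/def2-SVP to B3LYP-D3(BJ)/def2-TZVP this step's reaction energy goes from -108.8 kcal/mol to -101.0 kcal/mol; the shift is +7.8 kcal/mol. Within the class, over 384 counted steps, the median shift is +8.7 kcal/mol and eight of ten fall between +7.9 kcal/mol and +10.2 kcal/mol; among those counted, this step lies under that span. On a further step of the class, the reaction energy at B3LYP-D3(BJ)/def2-TZVP is estimated as the one at B3LYP-D3(BJ)/def2-SVP plus 8.7 kcal/mol, with a margin of 1.5 kcal/mol (how far the span above reaches from its median); that margin is on the change of level alone. On this step: -108.8 kcal/mol plus 8.7 kcal/mol gives -100.1 kcal/mol, against -101.0 kcal/mol at B3LYP-D3(BJ)/def2-TZVP, 0.9 kcal/mol away, inside the margin; since the margin is the span's longer side, a step beyond the end nearer the median can still lie inside it.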